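How high is the barrier when we drive one ring past the other in this molecule? Let us put the drawing on the board.

`[c:10]1([n:8](-[c:5]2[c:3]([O:4]C)cc(c[cH:2]2)Oc2c(cc(cc2)S(=O)(Nc2ncc(F)cc2)=O)C#N)[cH:1]cn1)[CH3:9]`

The moving part is the bond N8-C5, which joins a five-membered imidazole ring at N8 to a benzene ring at C5. No bond forms or breaks: this is a rotation about the bond that joins two aromatic rings, through the flat form. Each ring offers this bond a neighbour on either side, and those atoms are what we watch. Around N8-C5, C3 bears a methoxy group, C2 bears a hydrogen, C10 bears a methyl group and C1 bears a hydrogen. Opposite C5, the benzene ring carries an ether oxygen, which leads to another benzene ring with a nitrile and a sulfonamide arm ending in a fluorinated pyridine. The origin of both geometries and energies is the neural network potential OrbMol v2. Before we look at any result, we write the blind forecast on the board.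

The forecaster, with only the drawing in hand, took the passage that kept the methyl on C10 against H2 and H1 against O4 as the cheaper flat route, for it spared pressing methyl onto methoxy. It counted the methyl-to-hydrogen contact as the main cost, and judged it softer than in a comparable biphenyl, since the wide exterior angles of the five-membered ring splayed the substituents apart. It read the contact between H1 and O4 as mixed: H1 was a fairly acidic ring hydrogen that could feel a weak pull from the oxygen lone pairs, yet the atoms stood tightly spaced, and the methoxy, lying in its ring plane with its methyl turned away, pushed the imidazole towards the methyl side and worsened the main clash a little. It also credited flattening with recovering some conjugation between the nitrogen and the electron-rich benzene ring, which offset part of the strain. At the start it pictured the methyl and methoxy together holding the rings well twisted, though short of perpendicular, and it settled on a modest barrier.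

Now we go through the calculation point by point. The potential approximates ωB97M-V in def2-TZVPD. We begin with the path itself: at the top of the barrier C10 faces C2 and C1 faces C3. The twist of one ring against the other moves from about 75° through 1° at the top of the barrier to about 70°. The torsion C10-N8-C5-C3 is 179° at the top of the barrier. Where C10 passes C2, the nearest approach is H9···H2 at 1.99 Å. Where C1 passes C3, H1···O4 closes to 2.03 Å at the top of the barrier. The angle N8-C5-C3 is 120° in the starting form, 123° at the top of the barrier and 120° in the final form. At the top of the barrier N8-C5 stands at 1.43 Å; it is 1.42 Å in the starting form and 1.42 Å in the final form. Barriers start from the first minimum, as gas-phase electronic energy, unless noted. We find a barrier of 10.0 kcal/mol in electronic energy. The path was followed from a single initial conformer. On the barrier in electronic energy the forecaster offered 5.0 kcal/mol, which is 5.0 kcal/mol too low. We also compute 12.3 kcal/mol as the free energy of activation at 298 K (low modes treated after Grimme). The end lies at 0.2 kcal/mol in electronic energy against the start, which counts as level. In free energy at 298 K the end lies at 0.5 kcal/mol against the start. On the twist at the start the forecaster named 65°, which is about 10° too narrow. The passage with C10 facing C3 was not computed.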